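I start with the drawing: `COC(=O)[N:7]=[N+:4]=[N-:2].C[C:1]#[C:3]c1ccco1>>COC(=O)[n:7]1[n:4][n:2][c:1](C)[c:3]1-c1ccco1`. The ester group sits on N7, one end of the azide chain. N4 stands in the middle and N2 stands bare at the other end. On the triple bond, C3 carries the furan ring and C1 carries the methyl group. The step drawn here, read from left to right, is a 1,3-dipolar cycloaddition of an azide to an alkyne. Partner A is `COC(=O)[N:7]=[N+:4]=[N-:2]`, which bears N2, N4 and N7, and partner B is `C[C:1]#[C:3]c1ccco1`, which bears C1 and C3. I need two new bonds, N7-C3 and N2-C1. The product is drawn with a five-membered ring of three nitrogens and two carbons. That ring puts the ester group and the furan ring on neighbouring atoms.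

Before any number, I write down the forecaster's reasoning from the structures. The forecaster reasoned that the ester group would draw density out of the azide and, mistakenly, that this would leave N2 the nucleophilic end, when N2 is in fact the electrophilic end. It reasoned that the furan ring would push density toward C1. The forecaster concluded that the pairing of N2 with C1 should run ahead. The forecaster expected N7-C3 to lag behind, with the ester group and the furan ring side by side. The forecaster pictured a transition state with N2-C1 the shorter of the two forming bonds. For the height, both partners would have to bend, and the furan ring would give up some conjugation with the triple bond. The forecaster thought the orbital match of the two partners should help.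

I go to the saddle point and its two forming bonds. The optimised structure has 2.33 Å for N7-C3 and 2.06 Å for N2-C1 at the transition state. Take N7-C3 on its own. The forecast of 2.32 Å for N7-C3 proved 0.01 Å too short, which counts as a hit. The forecast of 2.15 Å for N2-C1 proved 0.09 Å too long, which counts as a hit. The same structure has a single imaginary frequency of 353i cm-1. What does that mode do to the two bonds? Of the stretching of the two forming bonds in the imaginary mode, N2-C1 makes up 80%.

Now I need a yardstick. Charges are IAO charges and bond orders are Wiberg bond orders in the IAO basis, at B3LYP-D3(BJ)/def2-SVP. How far has each bond come? The bond order of N7-C3 at the transition state, 0.20, is smaller than that of N2-C1, 0.35. N7-C3 has made 17% of its change in bond order at the transition state, and N2-C1 has made 27% of its change in bond order. What about the sequence along the path? Along the path N2-C1 changes before N7-C3. The blind forecast that N2-C1 would be further along than N7-C3 at the transition state has the numbers leaning in its favour: they put N2-C1 ahead, though not by enough on every measure for a firm call. And the two old bonds that lose order? The saddle point carries an N4-N2 bond order of 2.12 at the transition state and a C3-C1 bond order of 2.37.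

I step back to the whole path. The path runs in one stage. The two forming bonds have made 22% of their change in bond order on average at the transition state, and the transition state is early. Which partner gives electrons? Partner B has given up 0.13 e of charge at the transition state, and partner A has taken up 0.13 e of charge at the transition state.

Now the height. What follows is electronic energy at ωB97M-V/def2-TZVP on geometries from B3LYP-D3(BJ)/def2-SVP in the gas phase, with each barrier counted from the separated molecules, wherever nothing else is named. The climb comes out as a 21.9 kcal/mol barrier above the separated molecules, in electronic energy at ωB97M-V/def2-TZVP//B3LYP-D3(BJ)/def2-SVP in the gas phase. The blind forecast of 21.0 kcal/mol for the barrier in electronic energy above the separated molecules at ωB97M-V/def2-TZVP//B3LYP-D3(BJ)/def2-SVP in the gas phase proved 0.9 kcal/mol too low, which counts as a hit. Where does the step end? Next comes a reaction energy of -62.6 kcal/mol between the separate, relaxed molecules of the two sides, in electronic energy at ωB97M-V/def2-TZVP//B3LYP-D3(BJ)/def2-SVP in the gas phase.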